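At the saddle point of the step `C/[CH:4]=[N:9]/[CH:5](C)[CH:2]=O>>C[CH:4](/[N:9]=[CH:5]\C)[CH:2]=O`, the reacting atoms C2, C4, N9 and C5 form a ring of four atoms. A carbon-carbon bond forms, a carbon-carbon bond breaks, a carbon-nitrogen single bond becomes a double bond and a carbon-nitrogen double bond becomes a single bond: this step and the other members of its class, steps that start from one molecule, taken from two public data sets and computed anew, share this pattern of bonds. The sorting looks at the changing bonds and at which of them share an atom, at nothing beyond in the molecule; the members hold up to 10 non-hydrogen atoms. The reactant `C/[CH:4]=[N:9]/[CH:5](C)[CH:2]=O` is an open-chain imine that also holds an aldehyde group. Its carbon-nitrogen double bond joins C4 to N9, and C4 carries one methyl group and one hydrogen. N9 bears no hydrogen, and a single bond links it to its other neighbour, C5. C5 is a saturated carbon with three further substituents: a hydrogen, a methyl group and the formyl group, whose carbon is C2. In the step, the C5-C2 bond breaks and the new C2-C4 bond forms, which moves the formyl group from C5 to C4. C4-N9 drops to a single bond, and C5-N9 rises to a double bond. In the product `C/[CH:5]=[N:9]\[CH:4](C)[CH:2]=O`, an isomer of the reactant, C4 is a saturated carbon bearing a methyl group, a hydrogen and the formyl group, while C5 is the imine carbon, bearing a methyl group and a hydrogen. As drawn, C4 and the methyl group on C5 stand cis across the new double bond. Both barriers count from the minimum at the reactant end of the path, at B3LYP-D3(BJ)/def2-SVP in the gas phase, with geometries and harmonic frequencies of that level; in this class one molecule passes through the saddle point. The zero-point energy is the vibrational energy left at absolute zero; the saddle point's share less the starting point's is added to the electronic barrier. This step's barrier is 66.4 kcal/mol in electronic energy and 64.5 kcal/mol with zero-point energy: a correction of -1.9 kcal/mol. 139 of this class's steps give a median correction of -2.6 kcal/mol; their middle four fifths span -3.7 kcal/mol to -1.7 kcal/mol; the step told here lies inside that range. For a further step of the class: its electronic barrier less 2.6 kcal/mol, margin 1.1 kcal/mol: enough in at least four of five counted steps. The rule's answer for this step is 63.8 kcal/mol, the calculated barrier 64.5 kcal/mol; they part by 0.7 kcal/mol: inside the margin.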